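Start with the groups on and next to the reacting atoms, reading this reaction as drawn: `O=[C:5]=[CH:4]Cl.CC(C)[C:1](C)=[C:7]=O>>CC(C)[C@@:1]1(C)[C:5](=O)[C@H:4](Cl)[C:7]1=O`. As drawn, from left to right, this step is a [2+2] cycloaddition of two ketenes to a cyclobutane-1,3-dione.

What stands on the left? `O=[C:5]=[CH:4]Cl` is chloroketene: C5 is its central carbon, double-bonded to an oxygen and to C4, and C4 carries one chlorine and one hydrogen. `CC(C)[C:1](C)=[C:7]=O` is the other ketene: C7 is its central carbon, double-bonded to an oxygen and to C1, and C1 carries a methyl group and an isopropyl group. What stands on the right? You see one molecule, `CC(C)[C@@:1]1(C)[C:5](=O)[C@H:4](Cl)[C:7]1=O`, with a four-membered ring of C1, C5, C4 and C7.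

Which bonds are new? C4-C7 forms between the chlorine-bearing carbon of chloroketene and the central carbon of its partner. C1-C5 forms between the carbon with the methyl and isopropyl groups and the central carbon of chloroketene. And the old double bonds between carbons? C4-C5 drops to a single bond, and C1-C7 drops to a single bond. In the ring, C5 and C7 are carbonyl carbons opposite each other, and C1 and C4 are stereocentres.

By reaction energy is meant the difference between the separate, relaxed molecules of the two sides; all energies are electronic energies in the gas phase; the geometries come from B3LYP-D3(BJ)/def2-SVP and stay the same at both levels. From B3LYP/def2-SVP to B3LYP-D3(BJ)/def2-SVP this step's reaction energy goes from -26.9 kcal/mol to -34.7 kcal/mol; that is a shift of -7.8 kcal/mol. Over 52 counted steps of this class, shifts run from -7.9 kcal/mol to -5.2 kcal/mol in eight cases of ten, with a median of -7.3 kcal/mol; among those counted, this step lies inside that span. On a further step of the class, the reaction energy at B3LYP-D3(BJ)/def2-SVP is estimated as the one at B3LYP/def2-SVP less 7.3 kcal/mol, usually to within 2.1 kcal/mol (how far the span above reaches from its median); it is the shift's spread that the margin measures: how near either level comes to the true value is another matter. On this step: -26.9 kcal/mol less 7.3 kcal/mol gives -34.2 kcal/mol, against -34.7 kcal/mol at B3LYP-D3(BJ)/def2-SVP; 0.5 kcal/mol apart, inside the margin.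

How often such an estimate holds was counted on some computed cases of the class; for further cases it may hold less often.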